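`CC(=O)[C:1]#[N+:8][O-:2].COC(=O)[C:9]#[C:3]C(F)(F)F`

Which groups sit at the reacting atoms? An acetyl group sits on C1, a methyl ester group sits on C9, and a trifluoromethyl group sits on C3: `CC(=O)[C:1]#[N+:8][O-:2].COC(=O)[C:9]#[C:3]C(F)(F)F>>COC(=O)[c:9]1[c:1](C(C)=O)[n:8][o:2][c:3]1C(F)(F)F`.

The step drawn here, read from left to right, is a 1,3-dipolar cycloaddition of a nitrile oxide to an alkyne.

What is each molecule? The nitrile oxide `CC(=O)[C:1]#[N+:8][O-:2]` holds the chain C1, N8, O2. C1 is triple-bonded to N8, N8 carries a formal plus charge, and O2, singly bonded to N8, carries a formal minus charge. C1 has one further bond, to the carbonyl carbon of the acetyl group. The alkyne `COC(=O)[C:9]#[C:3]C(F)(F)F` has its triple bond between C9 and C3. C9 is bonded to the carbonyl carbon of the ester, whose single-bonded oxygen carries a methyl group. C3 is bonded to the carbon that bears three fluorine atoms. Neither alkyne carbon bears a hydrogen.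

Which atom bonds to which? The two ends of the alkyne carry different groups, so two pairings can be drawn. In the one drawn here, two bonds form: C1-C9 and O2-C3. C1-N8 and C9-C3, both triple as drawn on the left, each stand as a bond of a ring on the right. N8-O2 is drawn as a single bond on both sides.

What is new in the product? `COC(=O)[c:9]1[c:1](C(C)=O)[n:8][o:2][c:3]1C(F)(F)F` has a ring of five atoms, running C1, N8, O2, C3, C9 and back to C1, and the formal charges on N8 and O2 are gone. The acetyl group on C1 and the ester on C9 now stand on neighbouring ring carbons, and the trifluoromethyl group on C3 stands on the ring carbon bonded to O2.

B3LYP-D3(BJ)/def2-SVP for energies, geometries and harmonic frequencies alike, ideal gases at 298.15 K and 1 atm each; in this class two molecules meet at the saddle point, and barriers count from the separated molecules. Added here are the changes in zero-point energy and thermal enthalpy and the entropy term, which is minus the temperature times the change in entropy. This reaction's barrier: 4.5 kcal/mol in electronic energy, 19.7 kcal/mol in free energy; the correction is +15.2 kcal/mol. By itself the entropy term is +15.1 kcal/mol: two molecules that moved freely are one unit at the saddle point, and that motion is now vibration. 118 reactions of the class are counted: their median correction is +13.4 kcal/mol, and four of five run from +11.8 kcal/mol to +15.2 kcal/mol; here it lies at the upper end of that range. What to try on a further reaction of the class: add 13.4 kcal/mol, allow a margin of 1.8 kcal/mol; at least four cases in five stayed inside that. Here: 4.5 kcal/mol plus 13.4 kcal/mol makes 17.9 kcal/mol, against 19.7 kcal/mol computed: 1.8 kcal/mol apart, inside the margin.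

How often such an estimate holds was counted on some computed cases of the class; for further cases it may hold less often.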